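`C[C:9]([CH3:1])=[C:5](C)[N-:6][N+:4]#[C:2]c1ccncc1`

C9 carries two methyl groups, one of them C1 with its hydrogen H1, and C9 is double-bonded to C5. C5 holds a third methyl group and N6, which bears a formal negative charge. N6 is joined to N4, which bears a formal positive charge, and N4 is triply bonded to C2. C2 carries a pyridine ring and no hydrogen. Here is the step as drawn: `C[C:9]([CH3:1])=[C:5](C)[N-:6][N+:4]#[C:2]c1ccncc1>>C[C:9](=[CH2:1])/[C:5](C)=[N:6]\[N:4]=[CH:2]\c1ccncc1`.

Read across the arrow, H1-C2 forms and H1-C1 breaks. C1-C9 rises to a double bond, C5-N6 rises to a double bond, C9-C5 drops to a single bond, and N4-C2 drops to a double bond.

The step drawn here, read from left to right, is a [1,6] shift of hydrogen from a methyl group, cis to the dipole on the far carbon of the vinyl group, to the nitrile carbon of an N-vinyl nitrile imine, giving an azine. This shift is one of two rival steps of this nitrile imine, and this calculation does not show it to beat the other, ring closure to a 4H-pyrazole.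

Anyone weighing up this intermediate has two plain questions. How high is the saddle point for this shift, and how far does that number differ from level to level? The saddle point and the minima on both sides were optimised at B3LYP-D3(BJ)/def2-SVP, and every other level used here is a single point on those geometries. Here the level is B3LYP-D3(BJ)/def2-SVP in the gas phase, energies are told in electronic energy and a barrier is measured from the reactant at its lowest located minimum, save where something else is named. The shift itself has a barrier of 24.0 kcal/mol above the reactant at its lowest located minimum, in electronic energy at B3LYP-D3(BJ)/def2-SVP in the gas phase.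

Four other levels now price the same structures. A change of functional on the same basis set gives a barrier of 23.7 kcal/mol above the reactant at its lowest located minimum, in electronic energy at PBE0-D3(BJ)/def2-SVP//B3LYP-D3(BJ)/def2-SVP in the gas phase. Keeping that functional and changing the basis set gives a barrier of 23.6 kcal/mol above the reactant at its lowest located minimum, in electronic energy at PBE0-D3(BJ)/def2-TZVP//B3LYP-D3(BJ)/def2-SVP in the gas phase. A different functional on that basis set gives a barrier of 23.8 kcal/mol above the reactant at its lowest located minimum, in electronic energy at ωB97M-V/def2-TZVP//B3LYP-D3(BJ)/def2-SVP in the gas phase. The last level changes both functional and basis set, and it gives a barrier of 22.8 kcal/mol above the reactant at its lowest located minimum, in electronic energy at ωB97X-D/6-311+G(d,p)//B3LYP-D3(BJ)/def2-SVP in the gas phase.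

What about the far side of the saddle point, where the azine stands? At the level of the geometries, the step has a reaction energy that comes to -20.6 kcal/mol between the reactant and the product, each at its lowest located minimum, in electronic energy at B3LYP-D3(BJ)/def2-SVP in the gas phase. The first single point brings a reaction energy that comes to -19.3 kcal/mol between the reactant and the product, each at its lowest located minimum, in electronic energy at PBE0-D3(BJ)/def2-SVP//B3LYP-D3(BJ)/def2-SVP in the gas phase. The second brings a reaction energy that comes to -20.9 kcal/mol between the reactant and the product, each at its lowest located minimum, in electronic energy at PBE0-D3(BJ)/def2-TZVP//B3LYP-D3(BJ)/def2-SVP in the gas phase. The third brings a reaction energy that comes to -29.7 kcal/mol between the reactant and the product, each at its lowest located minimum, in electronic energy at ωB97M-V/def2-TZVP//B3LYP-D3(BJ)/def2-SVP in the gas phase. The fourth brings a reaction energy that comes to -28.2 kcal/mol between the reactant and the product, each at its lowest located minimum, in electronic energy at ωB97X-D/6-311+G(d,p)//B3LYP-D3(BJ)/def2-SVP in the gas phase.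

Back to the barrier, now with each level set against the level of the geometries. For the first pair, in electronic energy in the gas phase, the change from B3LYP-D3(BJ)/def2-SVP to PBE0-D3(BJ)/def2-SVP//B3LYP-D3(BJ)/def2-SVP moves the barrier, counted from the reactant at its lowest located minimum, by 0.3 kcal/mol: the two values count as about the same. For the second, in electronic energy in the gas phase, the change from B3LYP-D3(BJ)/def2-SVP to PBE0-D3(BJ)/def2-TZVP//B3LYP-D3(BJ)/def2-SVP moves the barrier, counted from the reactant at its lowest located minimum, by 0.4 kcal/mol: the two values count as about the same. For the third, in electronic energy in the gas phase, the change from B3LYP-D3(BJ)/def2-SVP to ωB97M-V/def2-TZVP//B3LYP-D3(BJ)/def2-SVP moves the barrier, counted from the reactant at its lowest located minimum, by 0.2 kcal/mol: the two values count as about the same. For the fourth, in electronic energy in the gas phase, the change from B3LYP-D3(BJ)/def2-SVP to ωB97X-D/6-311+G(d,p)//B3LYP-D3(BJ)/def2-SVP lowers the barrier, counted from the reactant at its lowest located minimum, by 1.2 kcal/mol.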